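`C[c:2]1[n:9][n:3][n:8](-c2ccc(-c3ccccn3)cc2)[n:1]1`

The bonds at stake are C2-N9, N8-N3, C2-N1 and N3-N9, all marked in the labelled reaction `C[c:2]1[n:9][n:3][n:8](-c2ccc(-c3ccccn3)cc2)[n:1]1>>C[C:2]#[N+:1][N-:8]c1ccc(-c2ccccn2)cc1.[N:9]#[N:3]`. The step drawn here, read from left to right, is a loss of dinitrogen from a 2,5-disubstituted tetrazole to a nitrile imine.

The scheme has one molecule on the left and two on the right. The left-hand molecule is built around a five-membered ring of one carbon and four nitrogens. Going round the ring as drawn, the atoms run C2, N9, N3, N8, N1 and back to C2. The one ring carbon, C2, carries a methyl group. N8 carries the aryl group: a benzene ring joined to N8 through one of its carbons, with a pyridine ring at the para position of that benzene ring, attached through the pyridine carbon next to the pyridine nitrogen. N9, N3 and N1 carry no substituent. Both substituents stay on their atoms on the right-hand side, and the benzene and pyridine rings take no part in the bond changes as drawn.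

Two ring bonds break: C2-N9 and N8-N3. These are the two bonds that flank N3-N9, and breaking them lifts N9 and N3 out of the ring as one unit. That unit is the dinitrogen on the right, with N3-N9 drawn as a triple bond. The other three ring atoms remain as an open chain of C2, N1 and N8. What is new in this chain is the triple bond drawn for C2-N1, a formal positive charge on N1 and a formal negative charge on N8.

Both barriers are electronic energies in the gas phase, counted from the reactant at its lowest located minimum, on geometries from B3LYP-D3(BJ)/def2-SVP. Between B3LYP-D3(BJ)/def2-SVP and ωB97M-V/def2-TZVP this step's barrier moves by +7.9 kcal/mol: from 38.8 kcal/mol to 46.7 kcal/mol. Eight of ten of the 125 steps of its class computed alike show a move between +6.8 kcal/mol and +9.0 kcal/mol, with a median of +7.9 kcal/mol: this step lies inside that span. The barrier at B3LYP-D3(BJ)/def2-SVP with the class's median added came within 1.1 kcal/mol of the barrier at ωB97M-V/def2-TZVP in eight of ten or more of these steps: allow for as much on a next step of the class. On this step itself 38.8 kcal/mol with the median added gives 46.7 kcal/mol, 0.0 kcal/mol from the 46.7 kcal/mol at ωB97M-V/def2-TZVP: within that allowance.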